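`CC[C:4]#[N+:7][N-:6]c1ccccc1.C[C:9]#[CH:3]`

Which bonds have to be made and which broken among C4, C3, N6 and C9? You can read that off the reaction as drawn: `CC[C:4]#[N+:7][N-:6]c1ccccc1.C[C:9]#[CH:3]>>CC[c:4]1[n:7][n:6](-c2ccccc2)[c:9](C)[cH:3]1`. The step drawn here, read from left to right, is a 1,3-dipolar cycloaddition of a nitrile imine to an alkyne.

What stands on the left? The nitrile imine is `CC[C:4]#[N+:7][N-:6]c1ccccc1`, a chain of C4, N7 and N6, with the triple bond C4-N7, a positive formal charge on N7 and a negative formal charge on N6. Its partner is the alkyne propyne, `[CH:3]#[C:9]C`, with the triple bond C3-C9. And on the right? You find one molecule, the pyrazole `CCc1cc(C)n(-c2ccccc2)n1`, which carries no formal charge. Its ring has five atoms.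

Which bonds are new? Two bonds form. C4, which carries the ethyl group, is joined in the new bond C4-C3 to the alkyne carbon that carries the hydrogen. N6, which carries the phenyl group, is joined in the new bond N6-C9 to the alkyne carbon that carries the methyl group. The methyl and phenyl groups therefore stand on neighbouring ring atoms.

Which bonds are gone? No pair of atoms bonded on the left comes apart on the right. What becomes of the two triple bonds? With alternating bonds drawn in the ring, C4-N7 is a double bond and C3-C9 is a double bond.

In this class two molecules become one; everything here is at B3LYP-D3(BJ)/def2-SVP in the gas phase, the geometries and harmonic frequencies too; the two reaction energies told here are taken between the separate, relaxed molecules of the two sides, as the product side's energy less the reactant side's; each species counts as an ideal gas at 1 atm, 298.15 K. This step's reaction energy is -104.1 kcal/mol in electronic energy and -85.8 kcal/mol in free energy: a correction of +18.3 kcal/mol. Two molecules end as one, so free motion has turned into vibration: the entropy term alone comes to +14.1 kcal/mol; the remaining +4.2 kcal/mol of the correction comes from zero-point energy and thermal enthalpy. Over all 22,021 computed steps in which two molecules become one, whatever their class, none larger than 28 non-hydrogen atoms, the corrections have their median at +18.1 kcal/mol; +16.1 kcal/mol to +19.7 kcal/mol holds four in five; so a step of no known class is estimated by its electronic reaction energy plus 18.1 kcal/mol, with 2.0 kcal/mol as the margin. The margin is too narrow for some kinds of joining, though, whose correction is only about 15 kcal/mol. Among 384 counted steps of this class the median correction is +20.0 kcal/mol; +18.5 kcal/mol to +21.5 kcal/mol holds four in five; this step lies under that range. For a further step of the class: add 20.0 kcal/mol to its electronic reaction energy to obtain the one in free energy; margin 1.5 kcal/mol, that range's farthest reach from its median; both margins are on the correction between the two kinds of energy, neither on the level's own error. For this step the count of molecules alone leads to -86.0 kcal/mol, the calculation to -85.8 kcal/mol: a gap of 0.2 kcal/mol, inside the count's margin of 2.0 kcal/mol. The class's rule, worked likewise: -104.1 kcal/mol plus 20.0 kcal/mol gives -84.1 kcal/mol, 1.7 kcal/mol from the computed -85.8 kcal/mol, outside the class's margin of 1.5 kcal/mol; the nearer estimate is the coarser one.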